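Four bonds change as drawn in `[H]/[N:8]=[C:2](\C[CH2:6][CH:4](C)[CH3:3])OC>>C[CH:4]=[CH2:3].CO[C:2]1([NH2:8])C[CH2:6]1`: C6-C2 forms, N8-H3 forms, C4-C6 breaks and C3-H3 breaks. Beside them, C4-C3 rises to a double bond and C2-N8 drops to a single bond.

Read off the reactant `[H]/[N:8]=[C:2](\C[CH2:6][CH:4](C)[CH3:3])OC`. C2 is the carbon of the carbon-nitrogen double bond; it carries a methoxy group, the nitrogen N8 with its one hydrogen, and a methylene group. That methylene is bonded to C6, and C6 to C4. C4 bears two methyl groups, one of which is C3 with the hydrogen H3. On the product side there are two molecules. One is propene, `[CH2:3]=[CH:4]C`, made of C3, C4 and the other methyl group. The other is `CO[C:2]1([NH2:8])C[CH2:6]1`, a three-membered ring of C2, C6 and the methylene between them, with the methoxy group and an amino group both on C2.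

The six atoms C2, N8, H3, C3, C4 and C6 make up the ring of reacting atoms at the saddle point. A hydrogen changes hands on one side of that ring, and a carbon changes its partner on the other side. What do the distances look like there? The geometry at the saddle point shows 2.18 Å for C6-C2 and 1.17 Å for N8-H3 and 2.34 Å for C4-C6 and 1.55 Å for C3-H3 at the transition state.

How far has each of the four bonds come? A word on the yardstick: the charges are IAO charges and the bond orders are of Wiberg's kind, in the IAO basis, at B3LYP-D3(BJ)/def2-SVP on the data set's geometries. On the hydrogen between C3 and N8: C3-H3 has made 68% of its change in bond order at the transition state, and N8-H3 has made 64% of its change in bond order. By the calculation's own comparison, at the transition state, C3-H3 and N8-H3 are about equally far along. On the carbon side of the ring: C4-C6 has made 57% of its change in bond order at the transition state, and C6-C2 has made 29% of its change in bond order. The ring closure is the one to set against the others: C4-C6 is further along than C6-C2 at the transition state, and at the transition state, N8-H3 is further along than C6-C2.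

What about the two bonds that only change their order? The calculation gives a bond order of 1.45 for C4-C3 at the transition state and a bond order of 1.41 for C2-N8.

Does the saddle point look like the reactant or like the products? Over the whole set, the four forming and breaking bonds have made 55% of their change in bond order on average at the transition state, and this is a central transition state.

Now the energies, and what they refer to: the level is B3LYP-D3/TZVP in the gas phase and the energies are given in electronic energy, unless something else is named; a barrier is counted from the reactant as the data set optimised it on its own. Bond orders and charges are ours, at B3LYP-D3(BJ)/def2-SVP on the geometries of the RGD1 data set; the energies are that set's own, at B3LYP-D3/TZVP; the set assigned the saddle point to this reaction with a trained classifier, and it reports no path followed from it at a DFT level. How high is the climb? The calculation gives a barrier of 93.1 kcal/mol in electronic energy at B3LYP-D3/TZVP in the gas phase (above the reactant as the data set optimised it on its own). How do the two sides compare? The calculation gives a reaction energy of 44.9 kcal/mol in electronic energy at B3LYP-D3/TZVP in the gas phase (between the molecules of the two sides, each as the data set optimised it on its own). For the back reaction of propene with the aminocyclopropane, the calculation gives a reverse barrier in electronic energy at B3LYP-D3/TZVP in the gas phase (above the separate products, each as the data set optimised it on its own) that comes to 48.2 kcal/mol.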